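Question: which bonds does this step make, which does it reduce to single bonds, and what does the calculation give for its two sides?

On the left stand `C1C[N+:4]([O-:1])=[CH:3]C1`, a five-membered ring in which the formally positive N4 bears the formally negative O1 and a double bond to C3, with a ring methylene group next to C3, and `[CH2:8]=[O:6]`, formaldehyde, whose C8 bears two hydrogens and a double bond to O6. On the right stands `C1C[N:4]2[O:1][CH2:8][O:6][C@H:3]2C1`.

As drawn, from left to right, this step is a 1,3-dipolar cycloaddition of a nitrone to a carbonyl group.

Two bonds form: C3-O6 and O1-C8. C3-N4 drops to a single bond, and O6-C8 drops to a single bond. No pair of atoms loses its bond altogether. N4 and O1 carry no formal charge on the product side. The product has two five-membered rings sharing the C3-N4 bond, and the second of them holds O1, C8 and O6 in a row. C8 is a methylene group between two oxygens there, and C3, bearing one hydrogen, is drawn as a stereocentre.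

The geometries, the harmonic frequencies and the energies all come from one level, B3LYP-D3(BJ)/def2-SVP in the gas phase; the class is one in which two molecules become one; the two reaction energies told here are taken between the separate, relaxed molecules of the two sides, as the product side's energy less the reactant side's; free energies are for ideal gases at 298.15 K, each species at 1 atm. The electronic reaction energy of this step, -21.2 kcal/mol, becomes -4.5 kcal/mol in free energy: the correction amounts to +16.7 kcal/mol. The entropy term alone comes to +13.0 kcal/mol: the product is one molecule where two moved and turned freely, and that motion is now vibration; zero-point energy and thermal enthalpy make up the other +3.7 kcal/mol of the correction. Across all classes, over 22,021 computed steps in which two molecules become one (none larger than 28 non-hydrogen atoms), the corrections centre on a median of +18.1 kcal/mol, with four in five between +16.1 kcal/mol and +19.7 kcal/mol; for a step whose class is not counted, that gives: electronic reaction energy plus 18.1 kcal/mol, margin 2.0 kcal/mol. The margin is too narrow for some kinds of joining, though, whose correction is only about 15 kcal/mol. Narrowed to this class (36 counted steps) the median correction is +18.1 kcal/mol and four in five fall between +17.3 kcal/mol and +18.7 kcal/mol; this step lies under that range. With the class known, add 18.1 kcal/mol to a further step's electronic reaction energy to get the one in free energy, with a margin of 0.8 kcal/mol, as far as that range reaches from the median; neither margin says how accurate a reaction energy is at this level: each measures the spread of the correction. Worked on this step, the rule by the count of molecules gives -3.1 kcal/mol; computed: -4.5 kcal/mol; 1.4 kcal/mol apart, inside the count's margin of 2.0 kcal/mol. By the class's rule the estimate is -21.2 kcal/mol plus 18.1 kcal/mol, or -3.1 kcal/mol: a gap of 1.4 kcal/mol to the computed -4.5 kcal/mol, outside that rule's margin of 0.8 kcal/mol; on this step neither rule is the closer.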